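`C/[CH:2]=[CH:1]\[N:4]=[CH:5]/O`

Question: what does the barrier of this ring closure come to in two kinds of calculation, and what is to be allowed for on a next step of its class? A methyl group sits on C2 and a hydroxyl group on C5, the two ends of the chain of reacting atoms in `C/[CH:2]=[CH:1]\[N:4]=[CH:5]/O>>C[CH:2]1[CH:5](O)[N:4]=[CH:1]1`. This step is classed by the bonds that change in it: a carbon-carbon bond forms, a carbon-nitrogen single bond becomes a double bond, a carbon-carbon double bond becomes a single bond and a carbon-nitrogen double bond becomes a single bond; the other members are steps that start from one molecule, taken from a public data set and computed anew, that share this pattern. For the class it counts which bonds change and which of them share an atom, nothing else in the molecule; no member has more than 10 non-hydrogen atoms. The reactant is an open chain in which the double bonds C1-C2 and C5-N4 are joined through the single bond C1-N4. Besides its methyl group, C2 bears one hydrogen and is bonded to C1. Besides its hydroxyl group, C5 bears one hydrogen and is bonded to N4. C1 bears one hydrogen, and N4 bears none. The two ends of the chain are the atoms that join: C5-C2 forms and closes the ring. C1-C2 drops to a single bond, C1-N4 rises to a double bond, and C5-N4 drops to a single bond. The product is a ring of four atoms with its one double bond between C1 and N4, and C2 and C5 now each bear four single bonds. Counted from the minimum at the reactant end of the path: electronic energies, gas phase, geometries from B3LYP-D3(BJ)/def2-SVP throughout. 60.1 kcal/mol at B3LYP-D3(BJ)/def2-SVP, 60.3 kcal/mol at ωB97M-V/def2-TZVP: this step's barrier moves by +0.2 kcal/mol between the two. That move has a median of -0.8 kcal/mol in its class (289 steps computed alike) and runs from -3.4 kcal/mol to +0.7 kcal/mol in eight of ten: this step lies inside that span. Here the allowance outweighs the class's median move, -0.8 kcal/mol; for a next step of this class computed alike, add the class's median to its barrier at B3LYP-D3(BJ)/def2-SVP and allow 2.6 kcal/mol either way for the barrier at ωB97M-V/def2-TZVP: it held in eight of ten or more of these steps. Taken as it is, this step's barrier at B3LYP-D3(BJ)/def2-SVP misses the one at ωB97M-V/def2-TZVP by 0.2 kcal/mol; once the median is added the distance is 1.0 kcal/mol (the sum: 59.3 kcal/mol): within the allowance; on this step the median added makes the miss larger, not smaller. This step belongs to the 289 steps counted.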